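On seeing `C#[C:1][CH2:3][NH:4]CC` and `[H]/[N:6]=[CH:5]/C`, the forecaster pictured a group transfer in which the amine passes an alkynyl group and a hydrogen to the imine. The drawn structures give the bookkeeping. The alkynyl carbon C1 is bonded to the methylene carbon C3 in the amine, and in the product `C#[C:1][CH:5](C)[NH2:6]` it is bonded to C5, the former imine carbon. The hydrogen H4 sits on N4 in the amine and on N6 in that product. Two bonds form, C5-C1 and N6-H4, and two break, C1-C3 and H4-N4. C3-N4 rises to a double bond in `C=NCC`, and C5-N6 drops to a single bond. At the saddle point the reacting atoms form a ring of six atoms.

The forecaster reasoned that the bond count balances, one bond of each kind being traded for another of the same kind. It reasoned that the two sides should therefore lie close in energy, and that the transition state should be central. For the barrier, the forecaster argued that an alkynyl carbon has no easy means of bridging two carbon centres. It expected the old carbon-carbon bond to give way to a large extent before the new one could pay anything back. The migrating group would then carry acetylide-like character between two iminium-like carbons, and the forecaster thought that this separation of charge would find poor support without a surrounding medium. The ring was also expected to impose an awkward geometry on the linear alkyne. Attraction between the two partners should give back only a small amount. From all this the forecaster concluded that the barrier should be high. The hydrogen transfer between the two nitrogens was thought to be the easy part. The forecaster reasoned that N6 should take up H4 readily, and that the release of H4 from N4 should in turn help C3 to let go of C1. With the two sides so evenly matched, it expected the hydrogen to be almost shared between the nitrogens, slightly advanced toward N6.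

The saddle point and the energies are the RGD1 data set's: electronic energies at B3LYP-D3/TZVP in the gas phase, each side as the set optimised it, each molecule on its own. The set assigned the saddle point to this reaction with a trained classifier and reports no path followed from it at a DFT level. Bond orders (Wiberg, IAO basis) and IAO charges are ours, at B3LYP-D3(BJ)/def2-SVP on the set's geometries.

The hydrogen is taken up at the outset. The optimised saddle point has an N6-H4 distance of 1.25 Å at the transition state. On this new bond to nitrogen: the forecast of 1.25 Å for N6-H4 was exactly right, which counts as a hit. On the other side of H4 the geometry shows an H4-N4 distance of 1.30 Å. The forecast of 1.32 Å for H4-N4 was 0.02 Å too long, which counts as a hit. The carbon atoms of the ring stand with a C5-C1 distance of 1.82 Å and a C1-C3 distance of 1.75 Å. The bond orders say how far each bond has changed: C5-C1 stands at 58% of its change in bond order, and C1-C3 stands at 35% of its change in bond order. The forecast that the old carbon-carbon bond would largely give way before the new one formed does not hold. For the two bonds to hydrogen, N6-H4 stands at 52% of its change in bond order, and H4-N4 stands at 53% of its change in bond order. On average the four forming and breaking bonds stand at 50% of their change in bond order. As to the position of the saddle point, the blind forecast that the transition state would be central holds: this is a central transition state. The energies remain. Between the two sides the calculation finds a reaction energy of -1.1 kcal/mol. The back reaction faces a reverse barrier of 47.2 kcal/mol above the separate products. In the forward direction the saddle point stands at a barrier of 46.2 kcal/mol above the separate reactants. For this height, the blind forecast of 55.0 kcal/mol for the barrier was 8.8 kcal/mol too high. A second calculation, at the more reliable ωB97M-V/def2-TZVP//B3LYP-D3(BJ)/def2-SVP and with each molecule at its lowest located minimum, gives this step a forward barrier of 56.9 kcal/mol.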